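Which bonds have to be made and broken in `C[C:8]#[N+:9][CH2-:1].C[C:5](C1CC1)=[CH2:3]>>C[C:8]1=[N:9][CH2:1][CH2:3][C@:5]1(C)C1CC1`?

As drawn, from left to right, this step is a 1,3-dipolar cycloaddition of a nitrile ylide to an alkene.

Two bonds have to be made, C8-C5 and C1-C3, and no bond in the drawing breaks outright. C5-C3 drops to a single bond. Let us take the atoms one at a time. In the nitrile ylide, C8 carries a methyl group and is triply bonded to N9, which bears a positive formal charge. N9 is also bonded to C1, a methylene carbon with a negative formal charge. In the alkene, C5 carries a methyl group and a cyclopropyl group, and C3 is a methylene carbon with no substituent. The new bond C1-C3 joins the two methylene carbons, and the new bond C8-C5 joins the two carbons that carry substituents. In the product, C8 and N9 share a double bond, and neither N9 nor C1 bears a formal charge. The ring has five atoms: C8, N9, C1, C3 and C5. C5 is bonded to four carbons, namely C8, C3, the methyl carbon and a cyclopropyl carbon, and the drawing gives it one configuration.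

Each barrier stands above the separated molecules; a solvent model enters by single points alone, on the geometries optimised in the gas phase; barriers are told in electronic energy, at B3LYP-D3(BJ)/def2-SVP. For this step a barrier of 5.3 kcal/mol in the gas phase stands beside one of 6.3 kcal/mol in a conductor-like polarizable continuum model of toluene: a change of +1.0 kcal/mol. Among the steps counted for the class, 166 in all, a median shift of +1.0 kcal/mol is found, and a span of +0.5 kcal/mol to +1.5 kcal/mol for eight of ten; this step, itself counted, lies within that span. Should a further step of the class come up, the estimate of the barrier in the conductor-like model of toluene is the value in the gas phase plus 1.0 kcal/mol; that estimate has a margin of 0.5 kcal/mol, the span's greatest distance from the median; that margin is on the change of medium alone. Put to this step, the rule gives 5.3 kcal/mol plus 1.0 kcal/mol, or 6.3 kcal/mol: to the tenth the barrier computed in the conductor-like model of toluene; without the 1.0 kcal/mol of the rule the gap is 1.0 kcal/mol.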